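`O=C(Nc1ccc(F)cc1)[O:3][C@@H:1]1[CH2:4][CH2:6][CH2:2][CH2:7][C@@H:5]1[NH:8]Cc1ccc(Cl)c(Cl)c1` Start at the far end, at the benzene ring that bears fluorine. The ring carbon opposite the fluorine holds a nitrogen, and that nitrogen leads to a carbonyl carbon, which carries O3. O3 sits on C1, and C1 belongs to a saturated carbon ring that runs C1-C4-C6-C2-C7-C5 and returns to C1. That ring is the moving part. C5 carries N8, and from N8 a methylene reaches out to the second benzene ring, which holds chlorine on neighbouring carbons.

You asked how much energy this ring needs to leave its chair. No bond forms or breaks: this is a cyclohexane ring passing out of its chair. The chair is the one in which O3 on C1 is axial and N8 on C5 is equatorial. The path starts from this chair, which need not be the lower one. A neural network potential named OrbMol v2 produced both energies and geometries.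

The forecaster looked only at the drawing and started from plain cyclohexane, whose barrier was set by a geometry with nearly eclipsed bonds along part of the ring. The substituents seemed likely to shift that picture only modestly, and the oxygen on the ring, small at its point of attachment, suffered just mild crowding that leaving the chair would partly relieve, lowering the end energy a little. Passing through C1 and C5 would push the torsion between O3 and N8 toward eclipsing, but the forecaster judged that the ring could flatten elsewhere and pay only a small penalty. Weak contacts between the hydrogen on N8 and the carbamate oxygen, or between the carbamate hydrogen and the nitrogen lone pair, seemed plausible in the gas phase, and the forecaster thought the end form could keep most of them by holding a comparable torsion. The aryl groups lay far out and were expected simply to follow. The forecaster therefore settled on a nearly normal barrier and a slightly reduced end energy.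

Now the calculation. The potential mimics ωB97M-V with def2-TZVPD. From the chair the ring moves to a twist-boat. The ring's puckering amplitude is 0.57 Å in the chair, 0.58 Å in the transition state and 0.77 Å in the twist-boat. Numbers mean gas-phase electronic energy, counted from the starting form. The ring has to cross a barrier of 10.7 kcal/mol. A single initial conformer stands behind the barrier. The guess for the barrier, 10.5 kcal/mol, ended up 0.2 kcal/mol too low. Counted from the start, the final form is 5.7 kcal/mol higher. That leaves 5.0 kcal/mol for the reverse step. For end minus start the forecast was 5.0 kcal/mol, 0.7 kcal/mol too low. Other ways out of this chair, and the other chair, were not computed.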